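`C/[N:6]=[C:7](\C)[O:3][C:2](=O)c1ccccc1Cl`

Look for the bond to be made, N6-C2, and the bond to be broken, O3-C2, in this reaction: `C/[N:6]=[C:7](\C)[O:3][C:2](=O)c1ccccc1Cl>>C[N:6]([C:7](C)=[O:3])[C:2](=O)c1ccccc1Cl`. The step drawn here, read from left to right, is a Mumm rearrangement.

Start with the molecule on the left. What is C7 holding? It has three neighbours: a methyl group, N6 through a double bond, and O3 through a single bond. N6 carries a methyl group of its own, and C7 is its one other neighbour. O3 is the bridge, linking C7 to C2. And what is C2? It is a carbonyl carbon, with its own doubly bonded oxygen and, on its other side, a benzene ring. That ring has a chlorine on the carbon next to the one that carries C2. So in the reactant the acyl group with the ring sits on oxygen. No charges are drawn on either side, and no atom is gained or lost: the two structures are isomers.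

Which atom changes partner? C2 does: O3-C2 breaks and N6-C2 forms. What happens between C7 and its two heteroatoms? C7-O3 rises to a double bond, and C7-N6 drops to a single bond. The carbonyl oxygen on C2, the ring, the chlorine and the two methyl groups stand in none of the bonds that change.

What do you have on the right? An imide: N6 now bears three carbons, namely its methyl group, C7 and C2, and O3 is the carbonyl oxygen of an acetyl group at C7.

Barriers from the reactant at its lowest located minimum, in electronic energy, in the gas phase, on geometries optimised at B3LYP-D3(BJ)/def2-SVP. This step's barrier reads 18.8 kcal/mol at B3LYP/def2-SVP and 17.3 kcal/mol at B3LYP-D3(BJ)/def2-SVP, a move by -1.5 kcal/mol. The class's own record, 52 steps computed alike: a median move of -0.9 kcal/mol, eight of ten from -1.8 kcal/mol to +0.3 kcal/mol: this step lies inside that span. Add the class's median to a barrier at B3LYP/def2-SVP: in eight of ten or more of these steps the sum lay within 1.2 kcal/mol of the barrier at B3LYP-D3(BJ)/def2-SVP; on a next step of the class allow for as much. For this step too the sum came within the allowance: 17.9 kcal/mol, 0.6 kcal/mol from its barrier at B3LYP-D3(BJ)/def2-SVP; with nothing added the two barriers lie 1.5 kcal/mol apart; this step is itself among the 52 steps counted.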